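Which bonds have to be made and broken in `C=[CH:4][N:9](N)/[C:2](C)=[N:5]/C>>C=[CH:4][N:5](C)/[C:2](C)=[N:9]/N`, and how far does the barrier of this step depend on the kind of calculation?

A class here gathers steps in which the same bonds change; in this step a carbon-nitrogen bond forms, a carbon-nitrogen bond breaks, a carbon-nitrogen single bond becomes a double bond and a carbon-nitrogen double bond becomes a single bond; its fellow members are steps that start from one molecule, from two public data sets, recomputed here. Of a structure only the changing bonds, and which of them have an atom in common, decide on membership; 9 non-hydrogen atoms is the largest member's size.

Let us take the bonds themselves, and go slowly. C4-N5 is the new bond, and N9-C4 is the bond that breaks. Look at C4 in the drawing: it is the inner carbon of a vinyl group, carrying one hydrogen and doubly bonded to a methylene end. This vinyl group passes from one nitrogen to the other within a single molecule. In the reactant, N9 has three neighbours: C4, C2 and an amino group. C2 is the central carbon of an amidine, and it carries a methyl group, a single bond to N9 and a double bond to N5. Besides C2, N5 has one neighbour, a methyl group. At the saddle point, C4, N5, C2 and N9 form a ring of four atoms. In the product, N9-C2 is a double bond and C2-N5 a single bond; N5 now bears the vinyl group beside its methyl group, and the amino group is the one substituent left on N9.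

Both barriers are electronic energies in the gas phase, counted from the minimum at the reactant end of the path, on geometries from B3LYP-D3(BJ)/def2-SVP. This step's barrier is 54.3 kcal/mol at B3LYP/def2-SVP and 54.7 kcal/mol at B3LYP-D3(BJ)/def2-SVP: it moves by +0.4 kcal/mol. In its class, 83 steps computed alike, the same change comes to 0.0 kcal/mol in the median and to between -0.8 kcal/mol and +0.7 kcal/mol in eight of ten: this step lies inside that span. A small median move, 0.0 kcal/mol: the allowance is what to mind; the barrier at B3LYP-D3(BJ)/def2-SVP of a next step computed alike is estimated by its barrier at B3LYP/def2-SVP with the class's median added, give or take 0.8 kcal/mol: the sum lay that near in eight of ten or more of the steps counted. This step's own barriers, 54.3 kcal/mol at B3LYP/def2-SVP and 54.7 kcal/mol at B3LYP-D3(BJ)/def2-SVP, differ by 0.4 kcal/mol; adding the median gives 54.3 kcal/mol and leaves 0.4 kcal/mol: within the allowance. The 83 steps counted include this step.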